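`O=[C:3]=[C:1](F)F.CO[C:7]#[CH:4]`

Two fluorines sit on C1 of the ketene `O=[C:3]=[C:1](F)F`, and C3 carries the oxygen. The alkyne `CO[C:7]#[CH:4]` has a hydrogen on C4 and a methoxy group on C7. In the second alkyne, `FC(F)(F)[C:7]#[CH:4]`, a trifluoromethyl group stands on C7 in its place, and nothing else differs. The reaction as drawn is `O=[C:3]=[C:1](F)F.CO[C:7]#[CH:4]>>CO[C:7]1=[CH:4][C:3](=O)[C:1]1(F)F`. C1-C7 forms and C3-C4 forms. The changed group sits on C7, an atom that gains a bond. Both products, `COC1=CC(=O)C1(F)F` and `O=C1C=C(C(F)(F)F)C1(F)F`, are four-membered rings.

What should a chemist make of that swap? The forecaster reasoned that C3 of the ketene would take electrons from C4 of the alkyne. It expected positive charge to gather on C7. A methoxy group should help with both through the lone pair on its oxygen. A trifluoromethyl group should do the opposite by pulling electrons out of the alkyne. The forecaster concluded that the methoxy member would have the lower barrier. It reasoned that two groups pushing in opposite directions on a reacting carbon would leave a real gap between the barriers.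

Barriers are counted from the separated molecules; unless something else is named they are given in electronic energy, in the gas phase, at ωB97M-V/def2-TZVP//B3LYP-D3(BJ)/def2-SVP. The blind forecast that the methoxy member would have the lower barrier holds: the barrier in electronic energy above the separated molecules at ωB97M-V/def2-TZVP//B3LYP-D3(BJ)/def2-SVP in the gas phase for the methoxy member, 2.9 kcal/mol, is lower than that for the trifluoromethyl member, 13.8 kcal/mol. On the size of the gap, the blind forecast of 10.0 kcal/mol for the gap by which the methoxy member would lie below the other, both barriers taken in electronic energy above the separated molecules at ωB97M-V/def2-TZVP//B3LYP-D3(BJ)/def2-SVP in the gas phase, came out 0.9 kcal/mol too small, which counts as a hit. Set side by side, the barrier in electronic energy above the separated molecules at ωB97M-V/def2-TZVP//B3LYP-D3(BJ)/def2-SVP in the gas phase of the trifluoromethyl member lies 10.9 kcal/mol above that of the methoxy member.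

Now for the two transition states. The bond orders are of Wiberg's kind, in the IAO basis and the charges are IAO charges, at B3LYP-D3(BJ)/def2-SVP. The bond to ask about next is C1-C7, the one that reaches the changed carbon. C1-C7 at the transition state of the methoxy member, 3.01 Å, is longer than that bond at the transition state of the trifluoromethyl member, 2.76 Å. The other forming bond is C3-C4: C3-C4 at the transition state of the trifluoromethyl member, 1.96 Å, is shorter than that bond at the transition state of the methoxy member, 2.11 Å. Within each member, at the transition state of the methoxy member, C3-C4 is further along than C1-C7, and at the transition state of the trifluoromethyl member, C3-C4 is further along than C1-C7. On timing along the path, the transition state is early in both members.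

Charges come next, starting on the carbon that carries the group. At C7, the charge on C7 at the transition state of the methoxy member, 0.24 e, is more positive than that at the transition state of the trifluoromethyl member, -0.02 e. Its alkyne neighbour C4 shows a contrast as well: the charge on C4 at the transition state of the methoxy member, -0.28 e, is more negative than that at the transition state of the trifluoromethyl member, -0.12 e. Over on the ketene, the charge on C1 at the transition state of the trifluoromethyl member, 0.40 e, is more positive than that at the transition state of the methoxy member, 0.34 e. At C3, the charge on C3 at the transition state of the methoxy member, 0.28 e, and that at the transition state of the trifluoromethyl member, 0.27 e, are about the same.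

At the end of the step, with the ring closed, the reaction energy in electronic energy between the separate, relaxed molecules of the two sides at ωB97M-V/def2-TZVP//B3LYP-D3(BJ)/def2-SVP in the gas phase for the methoxy member, -86.1 kcal/mol, is lower than that for the trifluoromethyl member, -73.0 kcal/mol.

And the C1-C7 distance at the transition state: does it go along with the barrier here?

In this pair the lower barrier in electronic energy above the separated molecules at ωB97M-V/def2-TZVP//B3LYP-D3(BJ)/def2-SVP in the gas phase goes with the longer C1-C7 distance at the transition state.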